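`O=C[C:6]1=[CH:1][CH2:2][C:8](=O)[O:5][CH2:9]1`

I start with the drawing. A formyl group sits on C6, and C6 carries the ring double bond to C1. C2 is a methylene between C1 and C8. C8 is the carbonyl carbon of the ester group, bonded to the ring oxygen O5. C9 is a methylene between O5 and C6. The ring of `O=C[C:6]1=[CH:1][CH2:2][C:8](=O)[O:5][CH2:9]1` has six atoms.

As drawn, from left to right, this step is a retro-hetero-Diels-Alder loss of carbon dioxide from a 3,6-dihydro-2-pyranone to a diene.

Now the bonds. C2-C8 breaks. C9-O5 breaks. C2-C1 rises to a double bond. C6-C9 rises to a double bond. C1-C6 drops to a single bond. O5-C8 gains double-bond character. That leaves the diene `C=CC(=C)C=O` and carbon dioxide, `O=C=O`.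

Before any number, I take what the forecaster expected. The forecaster reasoned that the carbon-oxygen bond would break readily. It expected carbon dioxide to leave as a very stable molecule. It thought the formyl group on C6 would lower the barrier a little through conjugation. It judged that an all-carbon analogue would have the taller barrier. For the overall energy, the forecaster reasoned that two sigma bonds would be traded for a very strong carbon-oxygen pi bond and a conjugated diene. It expected the lost stabilisation of the ester to roughly balance that gain. The forecaster concluded that the step would be slightly uphill.

Now I need energies. The level is ωB97M-V/def2-TZVP//B3LYP-D3(BJ)/def2-SVP in the gas phase and the energies are given in electronic energy, unless something else is named; a barrier is counted from the minimum at the reactant end of the path. I fix my reference: the calculation finds a barrier in electronic energy above the minimum at the reactant end of the path at ωB97M-V/def2-TZVP//B3LYP-D3(BJ)/def2-SVP in the gas phase that comes to 43.2 kcal/mol. The blind forecast of 42.0 kcal/mol for the barrier in electronic energy above the minimum at the reactant end of the path at ωB97M-V/def2-TZVP//B3LYP-D3(BJ)/def2-SVP in the gas phase lies 1.2 kcal/mol under the calculated value and counts as a hit.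

I turn to the two ends of the path, which differ by a reaction energy of -1.9 kcal/mol in electronic energy between the minima at the two ends of the path at ωB97M-V/def2-TZVP//B3LYP-D3(BJ)/def2-SVP in the gas phase. The blind forecast of 3.0 kcal/mol for the reaction energy in electronic energy between the minima at the two ends of the path at ωB97M-V/def2-TZVP//B3LYP-D3(BJ)/def2-SVP in the gas phase lies 4.9 kcal/mol over the calculated value. At this level the step is slightly downhill between these minima, so the guess that it would be slightly uphill does not hold.

Next I walk through the kinds of energy. Zero-point energy is the vibrational energy a molecule keeps even at absolute zero. Including it, the step shows a barrier in electronic energy with zero-point energy above the minimum at the reactant end of the path at ωB97M-V/def2-TZVP//B3LYP-D3(BJ)/def2-SVP in the gas phase that comes to 40.8 kcal/mol. Enthalpy comes next, with a barrier in enthalpy above the minimum at the reactant end of the path at ωB97M-V/def2-TZVP//B3LYP-D3(BJ)/def2-SVP in the gas phase that comes to 40.9 kcal/mol. I write down a barrier in free energy (harmonic, 1 atm) above the minimum at the reactant end of the path at ωB97M-V/def2-TZVP//B3LYP-D3(BJ)/def2-SVP in the gas phase that comes to 41.0 kcal/mol. Treating the low modes differently, I get a barrier in free energy (low modes after Grimme, 1 atm) above the minimum at the reactant end of the path at ωB97M-V/def2-TZVP//B3LYP-D3(BJ)/def2-SVP in the gas phase that comes to 40.8 kcal/mol. Changing the standard state leaves me with a barrier in free energy (harmonic, 1 M) above the minimum at the reactant end of the path at ωB97M-V/def2-TZVP//B3LYP-D3(BJ)/def2-SVP in the gas phase that comes to 41.0 kcal/mol. With both changes in place, I have a barrier in free energy (low modes after Grimme, 1 M) above the minimum at the reactant end of the path at ωB97M-V/def2-TZVP//B3LYP-D3(BJ)/def2-SVP in the gas phase that comes to 40.8 kcal/mol.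

Now I keep the geometries and swap the level. The barrier in electronic energy above the minimum at the reactant end of the path in the gas phase, always with the saddle point and the minima on both sides as optimised at B3LYP-D3(BJ)/def2-SVP, comes to 38.1 kcal/mol at B3LYP-D3(BJ)/def2-SVP, 37.8 kcal/mol at B3LYP/6-31G(d), 40.7 kcal/mol at PBE0-D3(BJ)/def2-TZVP, 41.8 kcal/mol at ωB97X-D/6-311+G(d,p) and 43.2 kcal/mol at ωB97M-V/def2-TZVP. I set each against the geometry's own level. To begin, in electronic energy in the gas phase, the change from B3LYP-D3(BJ)/def2-SVP to B3LYP/6-31G(d)//B3LYP-D3(BJ)/def2-SVP moves the barrier, counted from the minimum at the reactant end of the path, by 0.4 kcal/mol, which counts as about the same. Next, in electronic energy in the gas phase, the change from B3LYP-D3(BJ)/def2-SVP to PBE0-D3(BJ)/def2-TZVP//B3LYP-D3(BJ)/def2-SVP raises the barrier, counted from the minimum at the reactant end of the path, by 2.5 kcal/mol. Then, in electronic energy in the gas phase, the change from B3LYP-D3(BJ)/def2-SVP to ωB97X-D/6-311+G(d,p)//B3LYP-D3(BJ)/def2-SVP raises the barrier, counted from the minimum at the reactant end of the path, by 3.7 kcal/mol.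

The continuum models come at the end. Going from the gas phase to a conductor-like polarizable continuum model of acetonitrile at B3LYP-D3(BJ)/def2-SVP, in electronic energy, moves the barrier, counted from the minimum at the reactant end of the path, by 0.2 kcal/mol, which counts as about the same. For the second model of that solvent, going from the gas phase to the SMD (solvation model based on density) continuum model of acetonitrile at B3LYP-D3(BJ)/def2-SVP, in electronic energy, moves the barrier, counted from the minimum at the reactant end of the path, by 0.2 kcal/mol, which counts as about the same. I change the solvent now. Going from the gas phase to a conductor-like polarizable continuum model of toluene at B3LYP-D3(BJ)/def2-SVP, in electronic energy, moves the barrier, counted from the minimum at the reactant end of the path, by 0.1 kcal/mol, which counts as about the same. For the second model of this one, going from the gas phase to the SMD (solvation model based on density) continuum model of toluene at B3LYP-D3(BJ)/def2-SVP, in electronic energy, moves the barrier, counted from the minimum at the reactant end of the path, by 0.3 kcal/mol, which counts as about the same.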